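Good morning, everyone. Look at the scheme on the board: `C[C:4]#[CH:3].C1CO[BH:6]O1>>C/[CH:4]=[CH:3]/[B:6]1OCCO1`. What sits on the reacting atoms? C3 is the end of the alkyne and carries one hydrogen, while C4 carries the methyl group. B6 is part of a five-membered ring. It is bonded to the two ring oxygens, which are linked by a two-carbon bridge, and it also carries H6. Now compare the right-hand side. B6 stands on C3, and the former H6 stands on C4. The methyl group stays on C4. C3-C4 is drawn triple on the left and double on the right. So which bonds change? C3-B6 forms, C4-H6 forms and B6-H6 breaks: two bonds form and one breaks.

The step drawn here, read from left to right, is a hydroboration of an alkyne by a free monomeric borane, boron and hydrogen adding to one side over four centres.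

How high is the saddle point on the way there? And if you keep the same structures and change the method, what does the height become? You also need to know what you are quoting. Here is our convention: unless something else is named, barriers are counted from the separated molecules and given in electronic energy, in the gas phase, at ωB97M-V/def2-TZVP//B3LYP-D3(BJ)/def2-SVP. For this step, the calculation arrives at a barrier that comes to 33.6 kcal/mol in electronic energy above the separated molecules at ωB97M-V/def2-TZVP//B3LYP-D3(BJ)/def2-SVP in the gas phase.

Now let us keep the geometries and go through the methods, one beside the other. Level after level on the same structures (the saddle point and the minima on both sides, from B3LYP-D3(BJ)/def2-SVP), the barrier in electronic energy above the separated molecules in the gas phase reads 31.7 kcal/mol at B3LYP-D3(BJ)/def2-SVP, 34.5 kcal/mol at M06-2X/def2-TZVP, 30.3 kcal/mol at ωB97X-D/def2-SVP, 34.3 kcal/mol at ωB97X-D/def2-TZVP and 33.6 kcal/mol at ωB97M-V/def2-TZVP.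

What does each shift look like against the method that produced the geometries? Take them one at a time. In electronic energy in the gas phase, the change from B3LYP-D3(BJ)/def2-SVP to M06-2X/def2-TZVP//B3LYP-D3(BJ)/def2-SVP raises the barrier, counted from the separated molecules, by 2.8 kcal/mol. Next, in electronic energy in the gas phase, the change from B3LYP-D3(BJ)/def2-SVP to ωB97X-D/def2-SVP//B3LYP-D3(BJ)/def2-SVP lowers the barrier, counted from the separated molecules, by 1.4 kcal/mol. And finally, in electronic energy in the gas phase, the change from B3LYP-D3(BJ)/def2-SVP to ωB97X-D/def2-TZVP//B3LYP-D3(BJ)/def2-SVP raises the barrier, counted from the separated molecules, by 2.6 kcal/mol.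

Where does the step lead, once you are past the saddle point? The step has a -46.6 kcal/mol reaction energy in electronic energy between the minima at the two ends of the path at B3LYP-D3(BJ)/def2-SVP in the gas phase. The same step shows a -44.6 kcal/mol reaction energy in electronic energy between the minima at the two ends of the path at ωB97M-V/def2-TZVP//B3LYP-D3(BJ)/def2-SVP in the gas phase.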